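When the group on the nitrogen-bound ring is exchanged, how far does the barrier for carrying a phenyl ring from oxygen to nitrogen actually move?

Before any number, the step itself has to be known. Take the methyl member, `Cc1ccc(/[N:9]=[CH:1]/[O:5][c:2]2ccccc2)cc1>>Cc1ccc([N:9]([CH:1]=[O:5])[c:2]2ccccc2)cc1`. The reactant `Cc1ccc(/[N:9]=[CH:1]/[O:5][c:2]2ccccc2)cc1` holds a phenyl ring on O5, O5 sits on C1, and C1 is double-bonded to N9. In the product `Cc1ccc([N:9]([CH:1]=[O:5])[c:2]2ccccc2)cc1` that ring stands on N9, and O5 remains on C1. The atom that moves is C2, the ring carbon bonded to O5 in the reactant. C2-N9 forms and C2-O5 breaks. O5-C1 rises to a double bond, and C1-N9 drops to a single bond. All four members share these changes.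

What, then, differs? One group, para to N9 on the ring bonded to that nitrogen: methyl, fluoro, formyl or bromo, as in `Cc1ccc(/N=C/Oc2ccccc2)cc1`, `Fc1ccc(/N=C/Oc2ccccc2)cc1`, `O=Cc1ccc(/N=C/Oc2ccccc2)cc1` and `Brc1ccc(/N=C/Oc2ccccc2)cc1`. That group is bonded to none of the four labelled atoms, and the phenyl ring that moves bears no group in any member. As drawn, the members fall into two pairs: fluoro and bromo attach a halogen atom to the ring, while methyl and formyl attach a carbon atom.

Does that division show up in the barriers? Any answer needs a stated convention: unless something else is named, an energy here is an electronic energy at ωB97M-V/def2-TZVP on geometries from B3LYP-D3(BJ)/def2-SVP in the gas phase, and a barrier is counted from the reactant at its lowest located minimum. How high is the climb for each member? In rising order of the barrier in electronic energy above the reactant at its lowest located minimum at ωB97M-V/def2-TZVP//B3LYP-D3(BJ)/def2-SVP in the gas phase: the methyl member, 44.9 kcal/mol, and the fluoro member, 45.2 kcal/mol, and the bromo member, 45.4 kcal/mol, and the formyl member, 45.4 kcal/mol, about the same. A careful reader wants the width of the series as one number, and the calculation supplies a range of 0.5 kcal/mol between the lowest and the highest value of the barrier in electronic energy above the reactant at its lowest located minimum at ωB97M-V/def2-TZVP//B3LYP-D3(BJ)/def2-SVP in the gas phase in the series.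

What else changes from member to member? One quantity at a time, and the reaction energy comes next. In rising order of the reaction energy in electronic energy between the separate, relaxed molecules of the two sides at ωB97M-V/def2-TZVP//B3LYP-D3(BJ)/def2-SVP in the gas phase: the methyl member, -18.1 kcal/mol, and the fluoro member, -18.0 kcal/mol, and the bromo member, -17.7 kcal/mol, and the formyl member, -17.3 kcal/mol, about the same.

Now the geometry of the saddle point: where does C2 stand between its old partner and its new one? The optimised structure has C2-N9 at 1.92 Å and C2-O5 at 1.81 Å at the transition state of the methyl member. The other three members have C2-N9 at 1.92 Å and C2-O5 at 1.81 Å at the transition state of the fluoro member, C2-N9 at 1.92 Å and C2-O5 at 1.81 Å at the transition state of the bromo member and C2-N9 at 1.93 Å and C2-O5 at 1.82 Å at the transition state of the formyl member.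

Distances alone leave a question open, and a second measure has to be named: bond orders are Wiberg bond orders in the IAO basis, at B3LYP-D3(BJ)/def2-SVP. Evenness of change has its own number, with a synchronicity of 0.95 at the transition state of the methyl member and a synchronicity of 0.95 at the transition state of the fluoro member. The remaining pair brings a synchronicity of 0.96 at the transition state of the formyl member and a synchronicity of 0.96 at the transition state of the bromo member.

Does either bond run ahead of the other in the formyl member? At the transition state of the formyl member, C2-O5 and C2-N9 are about equally far along. How far have those bonds come there? On average the two forming and breaking bonds stand at 47% of their change in bond order at the transition state of the formyl member. And where on the path does the saddle point lie across the series? The transition state is central in all four members.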